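The bonds at issue in `CCC[C@@:2]1(CC)[CH2:4][C:6](=O)[O:3]1>>CCC[C:2](CC)=[CH2:4].O=[C:6]=[O:3]` are C4-C6 and C2-O3. The step drawn here, read from left to right, is a loss of carbon dioxide from a beta-lactone ([2+2] cycloreversion to an alkene). The reactant is a lactone with a four-membered ring of three carbons and one oxygen. Within that ring, C2 is joined to C4 and to O3, and C6 is joined to C4 and to O3. C6 is the carbonyl carbon, with a second oxygen double-bonded to it outside the ring. C2 carries an ethyl group and a propyl group and is drawn with a defined configuration. C4 is a methylene carbon with two hydrogens. The product side holds two separate molecules. One is the alkene `[CH2:4]=[C:2](CC)CCC`, with C2 and C4 as its two alkene carbons, and it is drawn with no stereocentre. The other is carbon dioxide, `O=[C:6]=[O:3]`, made up of C6, O3 and the carbonyl oxygen of the lactone. C4-C6 and C2-O3 are both gone on the product side. No bond joins a pair of atoms that were apart in the reactant. C4-C2 rises to a double bond, and O3-C6 rises to a double bond. Both levels are run on one set of geometries, from B3LYP-D3(BJ)/def2-SVP; electronic energies in the gas phase are used throughout; reaction energies are differences between the separate, relaxed molecules of the two sides. For this step the calculation gives a reaction energy of -5.3 kcal/mol at B3LYP-D3(BJ)/def2-SVP and of -10.9 kcal/mol at B3LYP-D3(BJ)/def2-TZVP; the shift is -5.6 kcal/mol. For this class (172 counted steps), the shift has a median of -6.0 kcal/mol, eight of ten from -6.7 kcal/mol to -5.1 kcal/mol; among those counted, this step lies inside that span. For a further step of this class, the estimate of the reaction energy at B3LYP-D3(BJ)/def2-TZVP is the value at B3LYP-D3(BJ)/def2-SVP less 6.0 kcal/mol, allowing 0.9 kcal/mol, as far as that span reaches from the median; what the margin covers is the shift's spread among the counted steps, not the error of either level. This step by the rule: -5.3 kcal/mol less 6.0 kcal/mol comes to -11.3 kcal/mol; the calculation at B3LYP-D3(BJ)/def2-TZVP has -10.9 kcal/mol, 0.4 kcal/mol away, inside the margin.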